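`N#CC[N:9]=[N+:5]=[N-:3].COC(=O)C[C:8]#[CH:2]>>COC(=O)C[c:8]1[n:9](CC#N)[n:5][n:3][cH:2]1`

`Fc1cccc([N:9]=[N+:5]=[N-:3])c1.COC(=O)C[C:8]#[CH:2]>>COC(=O)C[c:8]1[n:9](-c2cccc(F)c2)[n:5][n:3][cH:2]1`

The pair shown is made of two reactions of a single class: each time, from left to right as drawn, a 1,3-dipolar cycloaddition of an azide to an alkyne.

The cyanomethyl member and the 3-fluorophenyl member share one partner on the left-hand side, the alkyne. C2 is its terminal carbon, with the hydrogen; C8 is the inner carbon and carries a methylene leading to a methyl ester. Each left-hand side pairs this alkyne with an organic azide, an open chain of three nitrogens: N9 holds the substituent, N5 is the central nitrogen with a formal plus charge, and N3 is the end nitrogen with a formal minus charge. Each right-hand side is a single molecule built on a five-membered ring of C8, N9, N5, N3 and C2. Two bonds are new on the right, the same two in both reactions: N9-C8 forms and N3-C2 forms. No pair of atoms loses its connection. The triple bond between C8 and C2 is gone, and those two carbons are ring neighbours now. The drawn double bond between N9 and N5 is gone too, along with the formal charges, and those two nitrogens are also ring neighbours.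

The group on N9 is what differs. In the cyanomethyl member it is a methylene carbon bearing a cyano group. In the 3-fluorophenyl member it is a benzene ring bonded to N9 through one ring carbon, with fluorine meta to that carbon. On both sides of each reaction the group sits directly on N9, an atom whose bonds change; on the right-hand side, C8 with the ester arm is its ring neighbour.

Either member's reaction energy is a difference between the separate, relaxed molecules of the two sides: right-hand side less left-hand side; reactants and products keep the structures optimised at B3LYP-D3(BJ)/def2-SVP, at whichever level their energy is computed; neither the kind of energy nor the medium changes: each number is an electronic reaction energy in the gas phase; reaction energies are ranked with their signs, the more negative being the lower, and not ranked at 1.0 kcal/mol or less apart.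

At B3LYP/def2-SVP the reaction energy of the cyanomethyl member is -72.2 kcal/mol and that of the 3-fluorophenyl member -65.2 kcal/mol; the cyanomethyl member's reaction energy is the lower of the two, by 7.0 kcal/mol.

For the reaction energy at B3LYP-D3(BJ)/def2-SVP the calculation returns -79.7 kcal/mol for the cyanomethyl member and -73.0 kcal/mol for the 3-fluorophenyl member, so that the cyanomethyl member lies 6.7 kcal/mol lower.

The difference, the 3-fluorophenyl member's reaction energy less the cyanomethyl member's, is what a formal exchange would cost or give: the 3-fluorophenyl member's reaction forwards together with the cyanomethyl member's backwards.

As the level changes, the cyanomethyl member's reaction energy shifts by -7.5 kcal/mol, the 3-fluorophenyl member's by -7.8 kcal/mol; the difference between the two changes by 0.3 kcal/mol, from +7.0 kcal/mol to +6.7 kcal/mol.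

For this class the count runs over 697 pairs, which draw on 504 reactions: signs aside, the median is 6.4 kcal/mol for a reaction energy's shift and 0.5 kcal/mol for a difference's change, and 1.0 kcal/mol bounds the change in eight pairs out of ten; of 446 pairs with a lower member at B3LYP/def2-SVP, that member is still the lower at B3LYP-D3(BJ)/def2-SVP in 388, the other one in 4, and the call is too close in 54; this pair is one of the pairs counted for the class.

If a further pair from the class is to be judged, the difference at B3LYP/def2-SVP is kept as the estimate at B3LYP-D3(BJ)/def2-SVP, with 1.0 kcal/mol either way covering eight cases out of ten; in 388 of the 446 ranked pairs the lower member stays the same; a difference changes by 0.5 kcal/mol in the median, a reaction energy on its own shifts by 6.4 kcal/mol: at least twice as much; the 1.0 kcal/mol reflects how the differences scatter, not how accurate either level is.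

In this pair the difference changes by 0.3 kcal/mol, within the rule's 1.0 kcal/mol; the cyanomethyl member stays the lower member, at B3LYP/def2-SVP and at B3LYP-D3(BJ)/def2-SVP.

How often such an estimate holds was counted on some computed cases of the class; for further cases it may hold less often.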